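`C[C:5]([CH:1]=[CH2:8])=[CH2:6].O=C1C=C(F)C(=O)[CH:9]=[CH:4]1`

Two carbon-carbon bonds have to be made in this step, C8-C4 and C6-C9, and none has to be broken outright. The diene `C=CC(=C)C`, with labels `C[C:5]([CH:1]=[CH2:8])=[CH2:6]`, offers its two methylene ends, C8 and C6. The quinone `O=C1C=CC(=O)C(F)=C1`, with labels `O=C1C=C(F)C(=O)[CH:9]=[CH:4]1`, offers the ring double bond that carries two hydrogen atoms, C4-C9, while the double bond that bears the fluorine atom stays as drawn. As the new bonds close, C8-C1 drops to a single bond, C5-C6 drops to a single bond and C4-C9 drops to a single bond, whereas C1-C5 rises to a double bond. The product `C[C:5]1=[CH:1][CH2:8][C@@H:4]2C(=O)C=C(F)C(=O)[C@@H:9]2[CH2:6]1` thus holds a new cyclohexene ring joined to the old ring at C4 and C9, with the methyl group on C5. At the saddle point the reacting atoms form a ring of six atoms, and the approach is endo. The saddle point and the minima on both sides were optimised at B3LYP-D3(BJ)/def2-SVP in the gas phase; every other level enters as a single point on these structures.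

How high is the barrier of this step, and by how much does the number differ when another level is applied to the same structures? As a convention, energies are given in electronic energy at B3LYP-D3(BJ)/def2-SVP in the gas phase, unless something else is named, and a barrier is counted from the separated molecules.

The shifts come before the barriers themselves, with the levels taken in the order of their names. For the parent level without its correction term, going from B3LYP-D3(BJ)/def2-SVP to B3LYP/def2-SVP//B3LYP-D3(BJ)/def2-SVP, in electronic energy in the gas phase, raises the barrier, counted from the separated molecules, by 13.2 kcal/mol. With the other basis set, going from B3LYP-D3(BJ)/def2-SVP to B3LYP-D3(BJ)/def2-TZVP//B3LYP-D3(BJ)/def2-SVP, in electronic energy in the gas phase, raises the barrier, counted from the separated molecules, by 4.3 kcal/mol. Turning to the next family of levels, going from B3LYP-D3(BJ)/def2-SVP to PBE0-D3(BJ)/def2-SVP//B3LYP-D3(BJ)/def2-SVP, in electronic energy in the gas phase, lowers the barrier, counted from the separated molecules, by 2.0 kcal/mol. For its partner, going from B3LYP-D3(BJ)/def2-SVP to PBE0-D3(BJ)/def2-TZVP//B3LYP-D3(BJ)/def2-SVP, in electronic energy in the gas phase, raises the barrier, counted from the separated molecules, by 1.4 kcal/mol. For the remaining level, going from B3LYP-D3(BJ)/def2-SVP to ωB97X-D/def2-SVP//B3LYP-D3(BJ)/def2-SVP, in electronic energy in the gas phase, raises the barrier, counted from the separated molecules, by 4.4 kcal/mol.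

What, then, are the barriers that a reader meets under each name? Set side by side in the same order, keeping the structures of the saddle point and of the minima on both sides as B3LYP-D3(BJ)/def2-SVP gave them, the barrier in electronic energy above the separated molecules in the gas phase is 4.8 kcal/mol at B3LYP-D3(BJ)/def2-SVP, 18.0 kcal/mol at B3LYP/def2-SVP, 9.1 kcal/mol at B3LYP-D3(BJ)/def2-TZVP, 2.8 kcal/mol at PBE0-D3(BJ)/def2-SVP, 6.2 kcal/mol at PBE0-D3(BJ)/def2-TZVP and 9.2 kcal/mol at ωB97X-D/def2-SVP.

How does the energy of the product side stand against that of the two separate reactants? The geometry's own level yields a reaction energy of -44.6 kcal/mol in electronic energy between the separate, relaxed molecules of the two sides at B3LYP-D3(BJ)/def2-SVP in the gas phase. The single points then supply a reaction energy of -35.6 kcal/mol in electronic energy between the separate, relaxed molecules of the two sides at B3LYP/def2-SVP//B3LYP-D3(BJ)/def2-SVP in the gas phase and a reaction energy of -36.4 kcal/mol in electronic energy between the separate, relaxed molecules of the two sides at B3LYP-D3(BJ)/def2-TZVP//B3LYP-D3(BJ)/def2-SVP in the gas phase. The next pair of levels comes with a reaction energy of -55.6 kcal/mol in electronic energy between the separate, relaxed molecules of the two sides at PBE0-D3(BJ)/def2-SVP//B3LYP-D3(BJ)/def2-SVP in the gas phase and a reaction energy of -48.4 kcal/mol in electronic energy between the separate, relaxed molecules of the two sides at PBE0-D3(BJ)/def2-TZVP//B3LYP-D3(BJ)/def2-SVP in the gas phase. The remaining level closes the series with a reaction energy of -53.5 kcal/mol in electronic energy between the separate, relaxed molecules of the two sides at ωB97X-D/def2-SVP//B3LYP-D3(BJ)/def2-SVP in the gas phase.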